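In `[CH3:4][OH:1].Fc1ccc([C:5](C2CC2)=[O:7])cc1>>[CH2:4]=[O:1].Fc1ccc([C@H:5](C2CC2)[OH:7])cc1`, the bonds to make are H4-C5 and H1-O7, and the bonds to break are H4-C4 and O1-H1. The step drawn here, read from left to right, is an uncatalysed transfer of two hydrogens from an alcohol to a carbonyl group. The alcohol is methanol: its carbon C4 bears O1 and three hydrogens, one of them H4, and O1 bears H1. The other partner is a ketone, in which C5 is double-bonded to O7 and carries a cyclopropyl ring and a phenyl ring with fluorine para to C5. H4 passes from C4 to C5, and H1 passes from O1 to O7. C4 and O1 are bonded to each other, as are C5 and O7, so each molecule gives up or takes on its pair of hydrogens across one carbon-oxygen bond. C4-O1 rises to a double bond, which gives formaldehyde. C5-O7 drops to a single bond, which gives an alcohol with the former H1 on O7. C5 now holds four different groups: the former H4, O7, the cyclopropyl ring and the fluorophenyl ring. It is a stereocentre, and the product is drawn as one enantiomer. The geometries are those optimised in the gas phase, and a solvent model enters by single-point energies on them; the barriers told here are electronic energies, all at B3LYP-D3(BJ)/def2-SVP; a barrier is counted from the separated molecules. This step has a barrier of 25.7 kcal/mol in the gas phase and one of 28.3 kcal/mol in a conductor-like polarizable continuum model of acetonitrile; the shift with the change of medium is +2.6 kcal/mol. Taking the 249 counted steps of the class together, a median shift of +2.4 kcal/mol is found, and a span of +1.7 kcal/mol to +3.0 kcal/mol for eight of ten; this step belongs to those counted and lies within that span. As for a further step of this class, add 2.4 kcal/mol to its barrier in the gas phase to estimate the one in the conductor-like model of acetonitrile, in most cases within 0.7 kcal/mol, the span's greatest distance from the median; what the margin covers is the shift's spread among the counted steps, not a model's error. Carried out on this step, the rule gives 25.7 kcal/mol plus 2.4 kcal/mol, that is 28.1 kcal/mol, beside 28.3 kcal/mol computed in the conductor-like model of acetonitrile, a distance of 0.2 kcal/mol, inside the margin; with nothing added the gap would be 2.6 kcal/mol.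

How often such an estimate holds was counted on some computed cases of the class; for further cases it may hold less often.

On the same geometries the more reliable ωB97M-V/def2-TZVP gives this step a gas-phase barrier of 34.5 kcal/mol.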